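Read as drawn, the step `C/[C:6](N)=[C:5](/O)[NH:9][CH:1]=O>>[H]/[N:9]=[C:5](/O)[C:6](C)(N)[CH:1]=O` starts from an open chain in which C6 carries a methyl group and an amino group and is double-bonded to C5. C5 carries a hydroxyl group and is bonded to N9, and N9, which holds one hydrogen, carries the formyl carbon C1. On the right of the arrow, C1 is bonded to C6, which now bears the methyl, amino and formyl groups as well as C5. N9 is double-bonded to C5 and keeps its hydrogen, and C5 keeps its hydroxyl group. The formyl group has therefore moved from N9 to C6. In the same step, the C6-C1 bond forms and the N9-C1 bond breaks, N9-C5 rises to a double bond, and C5-C6 drops to a single bond. At the saddle point, the reacting atoms form a ring of four atoms: C1, C5, C6 and N9.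

The saddle point and the minima on both sides were optimised at B3LYP-D3(BJ)/def2-SVP in the gas phase. B3LYP/def2-SVP and ωB97M-V/def2-TZVP enter as single points on those geometries. What does this shift of the formyl group cost at each of the three levels? What part does the dispersion term play? How far apart do the levels stand on the barrier, and how far on the energy between the two ends of the path? For all that comes, energies are given in electronic energy at B3LYP-D3(BJ)/def2-SVP in the gas phase, unless something else is named, and a barrier is counted from the minimum at the reactant end of the path.

The dispersion term comes up for discussion now. At B3LYP-D3(BJ)/def2-SVP, in electronic energy, the D3(BJ) dispersion term lowers the barrier, counted from the minimum at the reactant end of the path, by 1.5 kcal/mol. The next question concerns the remaining level. Going from B3LYP-D3(BJ)/def2-SVP to ωB97M-V/def2-TZVP//B3LYP-D3(BJ)/def2-SVP, in electronic energy in the gas phase, moves the barrier, counted from the minimum at the reactant end of the path, by 0.0 kcal/mol, which counts as about the same.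

Now the barriers themselves. On the geometries optimised at B3LYP-D3(BJ)/def2-SVP, the saddle point's and those of the minima on both sides, the barrier in electronic energy above the minimum at the reactant end of the path in the gas phase comes to 58.9 kcal/mol at B3LYP-D3(BJ)/def2-SVP, 60.4 kcal/mol at B3LYP/def2-SVP and 58.9 kcal/mol at ωB97M-V/def2-TZVP.

The two minima remain to be compared, in the same order of levels. The calculation gives a 7.2 kcal/mol reaction energy in electronic energy between the minima at the two ends of the path at B3LYP-D3(BJ)/def2-SVP in the gas phase. Next comes an 8.5 kcal/mol reaction energy in electronic energy between the minima at the two ends of the path at B3LYP/def2-SVP//B3LYP-D3(BJ)/def2-SVP in the gas phase. The series closes with a 3.5 kcal/mol reaction energy in electronic energy between the minima at the two ends of the path at ωB97M-V/def2-TZVP//B3LYP-D3(BJ)/def2-SVP in the gas phase.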